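Take a look at this step with me: `CC(C)(C)O[C@:9](Oc1ccccc1)([N@H+:10]1Cc2cc([N+](=O)[O-])ccc2[C@@H](CF)C1)[O-:11].[nH:6]1[c:3](cccc1)=[O:5]>>[OH:11][C@:9]([N:10]1Cc2c([C@@H](CF)C1)ccc(c2)[N+]([O-])=O)(Oc1ccccc1)OC(C)(C)C.c1cc[c:3]([n:6]c1)[OH:5]`.

The forecaster's first thought was that a reactant with a positive N10 and a negative O11 would be very high in energy. It reasoned that the alkoxide oxygen would be far more basic than the pyridone nitrogen anion. The forecaster argued that the ammonium on N10 would be unusually acidic since C9 carried three electronegative oxygens. The nitro-substituted ring should weaken that amine further. What should removing both charges be worth, then? It should be strongly downhill even after the cost of the less favourable tautomer.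

So what barrier would you write down? The forecaster reasoned that so exergonic a process would keep the barrier down. Zero-point loss in the moving protons should flatten it further. Tightening the ring should add little since the partners would be held together from the beginning.

And how would the saddle point look? The forecaster pictured a cyclic arrangement with one concerted but highly asynchronous transfer. H6 should move to O11 almost without resistance. The remaining motion at the saddle should be H10 moving from N10 to O5 within an ion-pair-like structure. The transition state should be early with respect to H10. The forecaster expected N10-H10 to be stretched only moderately. The forming H10-O5 contact should remain long.

As drawn, the step is a proton relay by way of 2-pyridone which converts a zwitterionic tetrahedral adduct into the neutral one. The neural network potential OrbMol v2 produced energies and structures. Gas-phase free energy (298 K and 1 atm, low modes after Grimme) is meant, measured from the starting minimum, if nothing else is said; at the reactant end the molecules lie together as one complex.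

Where do the two sides lie? The calculation reports a -2.0 kcal/mol reaction energy between the two end minima, with the products together as one complex. At this level, and between those minima, the step is less downhill than the forecaster expected. And what is the barrier? The climb comes out as a 1.8 kcal/mol barrier. The blind guess of 4.0 kcal/mol for the barrier was 2.2 kcal/mol too high. The path began from a single starting conformer.

Now the protons, and for those you need one convention: the Wiberg bond orders are those of GFN2-xTB. In the reactant you find N10-H10 measuring 1.05 Å in the path's first minimum and N6-H6 measuring 1.05 Å at the reactant end.

Take H6 at the saddle, the proton that sits between N6 and O11. The structure has an N6-H6 distance of 1.36 Å in the transition state and O11-H6 measuring 1.15 Å in the transition state. The same picture carries an N6-H6 bond order of 0.35 and an O11-H6 bond order of 0.51. In the product you have an O11-H6 length of 0.99 Å at the product end.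

What about two of the carbon-oxygen bonds? The saddle point gives them a C9-O11 bond order of 1.12 in the transition structure and an O5-C3 bond order of 1.36.

Now H10, on the side of N10. The transition state has an N10-H10 bond order of 0.61 and N10-H10 measuring 1.15 Å at the saddle point. The guess of 1.18 Å for N10-H10 lay 0.03 Å too long.

And on the receiving side, at O5? The product has H10-O5 at 1.00 Å at the product end. The saddle point shows an H10-O5 bond order of 0.27 at the transition state and H10-O5 measuring 1.38 Å at the saddle. The guess of 1.35 Å for H10-O5 proved 0.03 Å too short. The potential was trained to match ωB97M-V/def2-TZVPD. A shift fitted to DFT on similar steps lowered the energy of the saddle point by three tenths of a kcal/mol.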